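`C/[N+:6]([O-:3])=[CH:8]/C1CC1.CO[CH:2]=[CH2:1]`

C8 carries a cyclopropyl group and is double-bonded to N6, which bears a methyl group and O3, the atom with the formal negative charge. C2 carries a methoxy group and is double-bonded to C1, a methylene end. The two molecules meet in this step: `C/[N+:6]([O-:3])=[CH:8]/C1CC1.CO[CH:2]=[CH2:1]>>CO[C@H:2]1[C@H:8](C2CC2)[N:6](C)[O:3][CH2:1]1`. As drawn, from left to right, this step is a 1,3-dipolar cycloaddition of a nitrone to an alkene.

Which bonds change? C8-C2 and O3-C1 form, C8-N6 drops to a single bond, C2-C1 drops to a single bond, and the product holds a ring of five atoms: C1, C2, C8, N6 and O3.

How hard should that be? The forecaster mistakenly reasoned that linking C2 to C8 and O3 to C1 would be the favourable electronic pairing, when polarity in fact favours linking the enol ether's nucleophilic C1 to the nitrone's electrophilic C8, and O3 to C2. It pictured a concerted transition state. The forecaster judged that the cyclopropyl group would change little. The forecaster argued that two sigma bonds would replace two pi bonds, and that the five-membered ring would cost little. It concluded that the reaction should release energy.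

How high is the barrier, then? The level is ωB97M-V/def2-TZVP//B3LYP-D3(BJ)/def2-SVP in the gas phase, the energies are given in electronic energy and a barrier is counted from the separated molecules, unless something else is named. The calculation arrives at a barrier of 19.5 kcal/mol at ωB97M-V/def2-TZVP//B3LYP-D3(BJ)/def2-SVP in the gas phase, in electronic energy, above the separated molecules. The blind forecast of 14.0 kcal/mol for the barrier in electronic energy above the separated molecules at ωB97M-V/def2-TZVP//B3LYP-D3(BJ)/def2-SVP in the gas phase lies 5.5 kcal/mol under the calculated value.

From where is that climb counted? A second starting point lies at the reactant end of the path, and from it the saddle point has a barrier of 22.4 kcal/mol at ωB97M-V/def2-TZVP//B3LYP-D3(BJ)/def2-SVP in the gas phase, in electronic energy, above the complex of the two partners. Counted from the complex of the two partners the barrier in electronic energy at B3LYP-D3(BJ)/def2-SVP in the gas phase is 5.6 kcal/mol higher than counted from the separated molecules. One caution: in a basis of this size each partner borrows the other's basis functions once the two are close, which lowers the complex and the transition state by a few kcal/mol against the separated molecules (basis-set superposition).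

What does the level of theory change? On the geometries optimised at B3LYP-D3(BJ)/def2-SVP, the saddle point's and those of the minima on both sides, the barrier in electronic energy above the separated molecules in the gas phase comes to 14.3 kcal/mol at B3LYP-D3(BJ)/def2-SVP, 22.3 kcal/mol at B3LYP/6-31G(d), 20.0 kcal/mol at B3LYP-D3(BJ)/def2-TZVP, 16.4 kcal/mol at ωB97X-D/def2-SVP and 19.5 kcal/mol at ωB97M-V/def2-TZVP. Set against the geometry's own level, the shifts come out one by one. With B3LYP-D3(BJ)/def2-SVP as the reference, B3LYP/6-31G(d)//B3LYP-D3(BJ)/def2-SVP gives a barrier, counted from the separated molecules, that is 8.0 kcal/mol higher, in electronic energy in the gas phase. With B3LYP-D3(BJ)/def2-SVP as the reference, B3LYP-D3(BJ)/def2-TZVP//B3LYP-D3(BJ)/def2-SVP gives a barrier, counted from the separated molecules, that is 5.7 kcal/mol higher, in electronic energy in the gas phase. With B3LYP-D3(BJ)/def2-SVP as the reference, ωB97X-D/def2-SVP//B3LYP-D3(BJ)/def2-SVP gives a barrier, counted from the separated molecules, that is 2.1 kcal/mol higher, in electronic energy in the gas phase.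

And a continuum solvent? Four treatments are on hand, two for each solvent. At B3LYP-D3(BJ)/def2-SVP, in electronic energy, a conductor-like polarizable continuum model of acetonitrile in place of the gas phase raises the barrier, counted from the separated molecules, by 3.5 kcal/mol, and at B3LYP-D3(BJ)/def2-SVP, in electronic energy, the SMD (solvation model based on density) continuum model of acetonitrile in place of the gas phase raises the barrier, counted from the separated molecules, by 3.2 kcal/mol. At B3LYP-D3(BJ)/def2-SVP, in electronic energy, a conductor-like polarizable continuum model of toluene in place of the gas phase raises the barrier, counted from the separated molecules, by 2.0 kcal/mol, and at B3LYP-D3(BJ)/def2-SVP, in electronic energy, the SMD (solvation model based on density) continuum model of toluene in place of the gas phase raises the barrier, counted from the separated molecules, by 2.2 kcal/mol.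

Where does the step lead? The path closes on a -24.8 kcal/mol reaction energy at ωB97M-V/def2-TZVP//B3LYP-D3(BJ)/def2-SVP in the gas phase, in electronic energy, between the minima at the two ends of the path. The geometry's level reports a -17.5 kcal/mol reaction energy at B3LYP-D3(BJ)/def2-SVP in the gas phase, in electronic energy, between the minima at the two ends of the path. The calculation also holds a -27.7 kcal/mol reaction energy at ωB97M-V/def2-TZVP//B3LYP-D3(BJ)/def2-SVP in the gas phase, in electronic energy, between the separate, relaxed molecules of the two sides. The blind forecast of -25.0 kcal/mol for the reaction energy in electronic energy between the separate, relaxed molecules of the two sides at ωB97M-V/def2-TZVP//B3LYP-D3(BJ)/def2-SVP in the gas phase lies 2.7 kcal/mol over the calculated value.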